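Right, I start at the reactant end, with the two molecules as drawn. The whole step is `Clc1ccccc1[C:9]#[N+:1][S-:8].FC(F)(F)[C:6]#[CH:5]>>FC(F)(F)[c:6]1[c:9](-c2ccccc2Cl)[n:1][s:8][cH:5]1`. As drawn, from left to right, this step is a 1,3-dipolar cycloaddition of a nitrile sulfide to an alkyne.

I read the left partner first. It is a short chain of three atoms: C9, N1, S8. C9 is triple-bonded to N1 and carries a benzene ring with a chlorine beside the point of attachment. N1 bears a formal plus charge. S8 bears a formal minus charge and ends the chain. Fine. Now the other partner. C6 and C5 are joined by a triple bond. C6 carries the trifluoromethyl group, and C5 carries one hydrogen.

Now the right-hand side. The product holds a ring of five atoms. I walk round it: C9, N1, S8, C5, C6, and back to C9. So two bonds form: C9-C6 and S8-C5. Nothing breaks. The old triple bonds, C9-N1 and C6-C5, are both ring bonds now. The trifluoromethyl group stands on C6, next to C9. The hydrogen stays on C5, next to S8. The chlorinated ring stays on C9.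

Four things are open. Where on the path does the transition state lie? How high does it stand? How many stages does the path have? Do the two new bonds change together, or one after the other? I need the path itself for these, so I fix my terms. Unless something else is named, an energy here is an electronic energy at B3LYP-D3(BJ)/def2-SVP in the gas phase, and a barrier is counted from the complex of the two partners. By bond order is meant the Wiberg bond order in the IAO basis.

I take the two gaps that matter, C9 to C6 and S8 to C5, and I look at them at the opening point. At 1% of the stretch of the path in which the bonds change the electronic energy at B3LYP-D3(BJ)/def2-SVP in the gas phase is 8.3 kcal/mol above the complex of the two partners, with C9-C6 at 2.75 Å (bond order 0.04), S8-C5 at 2.84 Å (0.10).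

I note those distances and walk on. Now I want the top of the climb. The transition state comes at 27% of the stretch of the path in which the bonds change. Judged by how far the bond changes have come, the transition state is early.

How high is that top? The climb comes out as a barrier in electronic energy above the complex of the two partners at B3LYP-D3(BJ)/def2-SVP in the gas phase that comes to 12.2 kcal/mol. Beside it stands a barrier in electronic energy above the complex of the two partners at ωB97M-V/def2-TZVP//B3LYP-D3(BJ)/def2-SVP in the gas phase that comes to 13.7 kcal/mol.

Next, the stages. The path has a single stage.

Now I take the two new bonds, each on its own. C9-C6 reaches half of its change at 52% of the stretch of the path in which the bonds change. For the other one, S8-C5 reaches half of its change at 50% of that stretch.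

That settles the order question. I read the same two gaps once more, at the final point I take. At 97% of the stretch of the path in which the bonds change the electronic energy at B3LYP-D3(BJ)/def2-SVP in the gas phase is 58.2 kcal/mol below the complex of the two partners, with C9-C6 at 1.50 Å (bond order 1.14), S8-C5 at 1.86 Å (1.14). The point at 97% of that stretch is not the path's end: its energy stands 15.5 kcal/mol above the minimum at the product end of the path. The calculation gives a reaction energy in electronic energy between the minima at the two ends of the path at B3LYP-D3(BJ)/def2-SVP in the gas phase that comes to -73.7 kcal/mol. On the same geometries the more reliable ωB97M-V/def2-TZVP gives this step a reaction energy of -83.7 kcal/mol.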